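The forecaster thought at once of a four-centre rearrangement, in which a cyano group would shift from one carbon to another inside a small ring. The structures themselves set the frame. The reactant `C=[C:2]([C:4]#N)[O:1][CH:7]=O` carries the cyano carbon C4 on C2, and C2 is joined through O1 to the formyl carbon C7. The products are `C=[C:2]=[O:1]` and `N#[C:4][CH:7]=O`. Between these pictures C7-C4 forms, C2-C4 breaks and C7-O1 breaks, while C2-O1 rises to a double bond. The four reacting atoms C2, C4, C7 and O1 make up a ring of four atoms at the transition state.

The forecaster reasoned that a ring of this size would give poor orbital overlap for the shift, so that the barrier should be high. It thought that two features would soften the cost. The cyano group was thought to be a good migrating group, since its linear pi system could bridge two carbons. The forecaster argued that the formyl unit would be stabilised as its bond to oxygen lengthened. For the geometry, the forecaster pictured the cyano carbon bridging between its old and its new partner, with the bond to the old partner expected to be well stretched. The carbon-oxygen bond was expected to be lengthened too, since the forecaster judged it polar and ready to break. Neither breaking bond was expected to be severed, and the forecaster concluded that the transition state would be central.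

Bond orders (Wiberg, IAO basis) and IAO charges are ours, at B3LYP-D3(BJ)/def2-SVP on the geometries of the RGD1 data set. The saddle point and the energies are that set's own: electronic energies at B3LYP-D3/TZVP in the gas phase, each side as the set optimised it, each molecule on its own. The set assigned the saddle point to this reaction with a trained classifier, and it reports no path followed from it at a DFT level.

At the saddle point the calculation gives lengths of 1.83 Å for C7-C4 and 1.70 Å for C2-C4 and 2.04 Å for C7-O1 at the transition state. The bond orders belong to the same picture: the calculation finds C7-C4 with a bond order of 0.48, C2-C4 with a bond order of 0.64 and C7-O1 with a bond order of 0.28. The fourth bond of the ring appears as C2-O1 with a bond order of 1.46. On how far each breaking bond has come: C2-C4 has made 40% of its change in bond order, and C7-O1 has made 73% of its change in bond order. For the new bond, C7-C4 has made 47% of its change in bond order. Over the ring as a whole, on average the three forming and breaking bonds stand at 54% of their change in bond order, and the calculation gives a synchronicity of 0.81 at the transition state. The charges at the polar bond are C7 with a charge of 0.35 e at the transition state and O1 with a charge of -0.43 e.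

With the geometry in hand, the energies can be asked for. The calculation gives a 73.1 kcal/mol barrier above the reactant. For the two sides it gives a reaction energy of 23.1 kcal/mol. The way back has a reverse barrier above the separate products that comes to 50.0 kcal/mol.

The verdicts come item by item. On the height of the step: the blind forecast of 48.0 kcal/mol for the barrier lies 25.1 kcal/mol under the calculated value. On the bond from the cyano carbon to its old partner: the blind forecast of 2.05 Å for C2-C4 at the transition state is 0.35 Å longer than the calculated value. On the carbon-oxygen bond: the forecast of 1.85 Å for C7-O1 is 0.19 Å shorter than the calculated value. On the position of the saddle point: the blind forecast that the transition state would be central holds: this is a central transition state.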